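How high is the barrier for `C[C:5](=[CH2:9])[O:2][CH2:6]/[CH:3]=[CH:4]/c1ccc(Br)cc1>>C[C:5]([CH2:9][C@H:4](c1ccc(Br)cc1)[CH:3]=[CH2:6])=[O:2]`, how long are the changing bonds at the transition state, and what does that transition state look like?

The forecaster pictured a cyclic transition state of six atoms at the very first look. As drawn, from left to right, this step is a Claisen-type [3,3]-sigmatropic rearrangement of an allyl vinyl or allyl aryl ether, sulfide or amine.

Let us read the drawing with care. In the reactant O2 links C5 to C6. C5 carries a methyl group and a double bond to the methylene C9. C6 is joined to C3, C3 is double-bonded to C4, and C4 bears the bromophenyl group. In the product C9 is bonded to C4, O2 is a ketone oxygen on C5, and C3 and C6 now share a double bond. So C9-C4 forms and O2-C6 breaks. C5-O2 rises to a double bond and C6-C3 rises to a double bond. C9-C5 drops to a single bond and C3-C4 drops to a single bond.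

The path in question has a boat transition state: its six ring atoms lie roughly as in the boat form of cyclohexane, not as in its chair form. The forecaster reasoned that this boat would carry an energy penalty. It argued that the methyl group on C5 should make O2 readier to release C6. That effect should lower the barrier somewhat. The bromophenyl group on C4 was thought to be the greater factor. The forecaster reasoned that the forming bond would be made at a benzylic position. Partial radical or cationic character at C4 would then spread into the ring. Such spreading should favour a dissociative transition state. It expected the carbon-oxygen bond to be fairly stretched and the new carbon-carbon bond to be still long. The boat was thought to keep C9 and C4 farther apart than a chair would. The forecaster judged that bond breaking would progress about as far as bond making. It reasoned that the driving force toward the ketone would push the saddle toward neither end. The forecaster concluded that the transition state would be central. It concluded too that the benzylic stabilisation would offset part of the boat penalty. It guessed a barrier from that balance.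

Now let us turn to the calculation. Its saddle point has a single imaginary frequency of 376i cm-1, and the path runs in one stage. Of the stretching of the two forming and breaking bonds in the imaginary mode, C9-C4 makes up 39%, and of the stretching of the two forming and breaking bonds in the imaginary mode, O2-C6 makes up 61%.

Take the bond that breaks: the optimised structures have O2-C6 at 1.42 Å at the reactant end of the path, and then O2-C6 at 2.02 Å at the transition state. The forecast of 1.97 Å for O2-C6 came out 0.05 Å too short, which counts as a hit.

The new bond settles as C9-C4 at 1.56 Å at the product end of the path, and the saddle point holds it as C9-C4 at 2.45 Å at the transition state. The forecast of 2.35 Å for C9-C4 came out 0.10 Å too short, which counts as a hit.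

What does the climb cost? For the energies, the setting, unless another is named: electronic energy, ωB97X-D/def2-TZVP//B3LYP-D3(BJ)/def2-SVP, the gas phase, with a barrier measured from the minimum at the reactant end of the path. The step as a whole comes to a -15.9 kcal/mol reaction energy at ωB97X-D/def2-TZVP//B3LYP-D3(BJ)/def2-SVP in the gas phase, in electronic energy, between the minima at the two ends of the path. As for the climb itself, one set of structures, the saddle point and the minima on both sides as optimised at B3LYP-D3(BJ)/def2-SVP, gives a barrier in electronic energy above the minimum at the reactant end of the path in the gas phase of 28.4 kcal/mol at B3LYP-D3(BJ)/def2-SVP, 31.7 kcal/mol at B3LYP/6-31G(d), 27.2 kcal/mol at B3LYP-D3(BJ)/6-31G(d), 26.8 kcal/mol at B3LYP-D3(BJ)/def2-TZVP and 34.6 kcal/mol at ωB97X-D/def2-TZVP. The blind forecast of 33.0 kcal/mol for the barrier in electronic energy above the minimum at the reactant end of the path at ωB97X-D/def2-TZVP//B3LYP-D3(BJ)/def2-SVP in the gas phase came out 1.6 kcal/mol too low, which counts as a hit.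

That leaves the look of the transition state, and for this we need the bonds. To follow them along the path, note that the charges are IAO charges and the bond orders are of Wiberg's kind, in the IAO basis, at B3LYP-D3(BJ)/def2-SVP. The saddle point has a bond order of 0.27 for C9-C4 at the transition state and a bond order of 0.36 for O2-C6. The ring also holds a bond order of 1.40 for C5-O2 and a bond order of 1.46 for C6-C3. Beside them stand a bond order of 1.47 for C9-C5 and a bond order of 1.44 for C3-C4.

How far has each of the two main bonds come? C9-C4 stands at 28% of its change in bond order, and O2-C6 stands at 63% of its change in bond order. Bond breaking is thus ahead of bond making, contrary to the forecaster's guess that the two would progress about equally. The two forming and breaking bonds have made 45% of their change in bond order on average. The same structure has a synchronicity of 0.62 at the transition state. On the sequence, along the path O2-C6 changes before C9-C4, and O2-C6 is further along than C9-C4 at the transition state.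

So where along the path does the saddle point sit? The blind forecast that the transition state would be central holds: this is a central transition state.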